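`C=[C:9]=[N:2]/[CH:7]=[CH:6]/C`

Student: How much does the barrier of this ring closure move when the energy is taken at another level on the same set of geometries?

Tutor: Let us begin with the bonds. One new bond is made: C6-C9 forms. It joins the carbon C6, which bears the methyl group, to the central carbon C9 of the cumulated unit. As drawn, nothing is cut outright. Three bonds along the chain change their order instead. C7-C6 drops to a single bond. C7-N2 rises to a double bond. N2-C9 drops to a single bond. The open chain is `C=[C:9]=[N:2]/[CH:7]=[CH:6]/C`, and what comes out of the closure is `C=[C:9]1[N:2]=[CH:7][CH:6]1C`. Written as a whole, the step is `C=[C:9]=[N:2]/[CH:7]=[CH:6]/C>>C=[C:9]1[N:2]=[CH:7][CH:6]1C`. At the saddle point the reacting atoms C9, N2, C7 and C6 form a ring of four atoms. The methylene end attached to C9 stays a double bond in both drawings, and the methyl group on C6 is carried along unchanged.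

The saddle point and the minima on both sides of it were optimised at B3LYP-D3(BJ)/def2-SVP in the gas phase. Every other level enters as a single point on those structures. That leaves your question in three parts. What does the dispersion term do to the climb? What does each of the two other levels do to it? And how high is the climb in each case?

Before any energy, the convention: barriers are counted from the minimum at the reactant end of the path; unless something else is named they are given in electronic energy, in the gas phase, at B3LYP-D3(BJ)/def2-SVP.

Take the dispersion term as the opening item, staying with the same basis set. The calculation gives this result: at B3LYP-D3(BJ)/def2-SVP, in electronic energy, the D3(BJ) dispersion term moves the barrier, counted from the minimum at the reactant end of the path, by 0.6 kcal/mol, which counts as about the same.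

Next we leave the geometry's own level and go through the remaining names one after another. According to the calculation, in electronic energy in the gas phase, the change from B3LYP-D3(BJ)/def2-SVP to M06-2X/def2-TZVP//B3LYP-D3(BJ)/def2-SVP moves the barrier, counted from the minimum at the reactant end of the path, by 0.2 kcal/mol, which counts as about the same.

For the other level the calculation finds that in electronic energy in the gas phase, the change from B3LYP-D3(BJ)/def2-SVP to ωB97M-V/def2-TZVP//B3LYP-D3(BJ)/def2-SVP lowers the barrier, counted from the minimum at the reactant end of the path, by 2.1 kcal/mol.

With the shifts told, the heights themselves can be set side by side, in the same order of levels. As the calculation has it, the barrier in electronic energy above the minimum at the reactant end of the path in the gas phase, always with the saddle point and the minima on both sides as optimised at B3LYP-D3(BJ)/def2-SVP, comes to 38.7 kcal/mol at B3LYP-D3(BJ)/def2-SVP, 39.3 kcal/mol at B3LYP/def2-SVP, 38.5 kcal/mol at M06-2X/def2-TZVP and 36.6 kcal/mol at ωB97M-V/def2-TZVP.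

You did not ask about the other end of the path, yet it belongs to the same step. What separates the open chain from the closed product? At the geometry's own level the calculation gives a reaction energy in electronic energy between the minima at the two ends of the path at B3LYP-D3(BJ)/def2-SVP in the gas phase that comes to 4.1 kcal/mol.

Leaving the dispersion term out, it gives a reaction energy in electronic energy between the minima at the two ends of the path at B3LYP/def2-SVP//B3LYP-D3(BJ)/def2-SVP in the gas phase that comes to 4.7 kcal/mol.

Then comes a reaction energy in electronic energy between the minima at the two ends of the path at M06-2X/def2-TZVP//B3LYP-D3(BJ)/def2-SVP in the gas phase that comes to 2.2 kcal/mol.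

Closing the series, the calculation gives a reaction energy in electronic energy between the minima at the two ends of the path at ωB97M-V/def2-TZVP//B3LYP-D3(BJ)/def2-SVP in the gas phase that comes to -0.5 kcal/mol.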